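`CCC(=O)[CH2:2][c:7]1[n:3][o:4][c:9](=O)[o:6]1>>CCC(=O)[CH2:2][N:3]=[C:7]=[O:6].O=[C:9]=[O:4]`

`CC(C)C[CH2:2][c:7]1[n:3][o:4][c:9](=O)[o:6]1>>CC(C)C[CH2:2][N:3]=[C:7]=[O:6].O=[C:9]=[O:4]`

One class holds both reactions shown: taken from left to right as drawn, either one is a loss of carbon dioxide from a dioxazolone to an isocyanate (the Lossen type).

The propanoyl member and the isobutyl member have the same five-membered ring on the left-hand side, closed by C7, N3, O4, C9 and O6, with a carbonyl oxygen on C9 and the methylene carbon C2 on C7. On the right-hand side of each reaction the ring is gone and two molecules stand in its place. One is the isocyanate, in which N3, C7 and O6 make up the cumulated unit and C2 is bonded to N3. The other is carbon dioxide, made up of C9, O4 and the former carbonyl oxygen. The one new bond is C2-N3. Three bonds break: C2-C7, N3-O4 and C9-O6. C7-O6 rises to a double bond, and O4-C9 rises to a double bond. The one changed group stands on C2: the propanoyl member bears a propanoyl group there, the isobutyl member an isobutyl group. On both sides of each reaction the group sits directly on C2, an atom whose bonds change. C2 links it to the ring atom C7 on the left-hand side and to the isocyanate nitrogen N3 on the right-hand side.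

Neither kind of energy has structures of its own: structures and harmonic frequencies are those of B3LYP-D3(BJ)/def2-SVP; a reaction energy is, for both members, the difference between the separate, relaxed molecules of the two sides, left-hand side subtracted from right-hand side; two reaction energies within 1.0 kcal/mol of each other are too close to call; otherwise the more negative one is named as the lower; neither the level nor the medium changes: each number is a reaction energy at B3LYP-D3(BJ)/def2-SVP in the gas phase; each free energy is that of ideal gases at 1 atm and 298.15 K; one molecule ends as two in both reactions: translation and rotation are gained at the cost of vibration, a gain of entropy that the free energy counts and the electronic energy does not.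

In electronic energy the propanoyl member shows a reaction energy of -41.7 kcal/mol, the isobutyl member one of -38.7 kcal/mol: a difference of 3.0 kcal/mol, and the propanoyl member lies lower.

In free energy the reaction energy of the propanoyl member is -55.4 kcal/mol and that of the isobutyl member -53.2 kcal/mol: a difference of 2.2 kcal/mol, and the propanoyl member lies lower.

The difference, the isobutyl member's reaction energy less the propanoyl member's, is itself a reaction energy: that of a formal exchange, the isobutyl member's reaction run forwards and the propanoyl member's run backwards.

As the kind of energy changes, the propanoyl member's reaction energy shifts by -13.7 kcal/mol, the isobutyl member's by -14.5 kcal/mol; the difference between the two changes by 0.8 kcal/mol, from +3.0 kcal/mol to +2.2 kcal/mol.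

For this class the count runs over 269 pairs, which draw on 190 reactions: by size, reaction energies shift by 14.1 kcal/mol in the median and differences change by 0.3 kcal/mol; eight in ten differences change by no more than 0.6 kcal/mol; of 104 pairs with a lower member in electronic energy, that member is still the lower in free energy in 93, the other one in none, and the call is too close in 11; the pairs counted for the class include this pair.

For a pair of the class that was not counted, carry the difference in electronic energy over unchanged; eight times out of ten the difference in free energy lies within 0.6 kcal/mol of that; in 93 of the 104 ranked pairs the lower member stays the same; single reaction energies are shifted at least twice as much, 14.1 kcal/mol against 0.3 kcal/mol in the median; the accuracy of the harmonic treatment is not what these counts test.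

For this pair the rule is off by 0.8 kcal/mol, a miss outside the 0.6 kcal/mol that covers eight pairs in ten; the ranking is the same both times: the propanoyl member lies lower in electronic energy and in free energy.

How often such an estimate holds was counted on some computed cases of the class; for further cases it may hold less often.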